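How does this step run, `c1ccc([C@H:7]2[N:9]=[CH:1][CH2:6]2)nc1>>c1ccc(/[CH:7]=[N:9]/[CH:1]=[CH2:6])nc1`, and how high is its barrier from one setting to the next?

Begin with the bonds. C6-C7 breaks, and no new bond forms between atoms that were apart. C6-C1 rises to a double bond, N9-C7 rises to a double bond, and C1-N9 drops to a single bond.

Now read the reactant, `[CH:1]1=[N:9][C@H:7](c2ccccn2)[CH2:6]1`, atom by atom. It holds a four-membered ring of three carbons and one nitrogen. C7 carries a six-membered heteroaryl ring and one hydrogen, and it is bonded to N9 and C6. N9 is double-bonded to C1, C1 carries one hydrogen, and C6 is a methylene group joined to both C1 and C7.

The product, `[CH2:6]=[CH:1]/[N:9]=[CH:7]/c1ccccn1`, keeps the heteroaryl ring and has no other ring. Its open chain runs C6, C1, N9, C7, with double, single and double bonds along it, and the heteroaryl ring stands on the end at C7. So this step is a ring opening. Among the four ring atoms the bond lines number five on each side, so they are only redistributed. C6 and C7 each have four neighbours in the reactant and three in the product, C1 keeps three, and N9 keeps two. C7 is a stereocentre as drawn in the reactant, and the product has none. The product is drawn with the heteroaryl ring and C1 trans across N9-C7. No bond of the heteroaryl ring is on the list of changes.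

Each number in a solvent rests on single points at the gas-phase geometries, in electronic energy at B3LYP-D3(BJ)/def2-SVP, and is set against the gas phase; the barrier is counted from the minimum at the reactant end of the path; up to 0.5 kcal/mol counts as about the same.

For this ring opening the calculation finds a barrier of 27.4 kcal/mol in the gas phase.

Acetonitrile raises the barrier by 0.1 kcal/mol in the conductor-like model and raises it by 1.1 kcal/mol in SMD: the first counts as about the same as in the gas phase.

Toluene raises the barrier by 0.1 kcal/mol in the conductor-like model and raises it by 0.9 kcal/mol in SMD: the first counts as about the same as in the gas phase.

In the conductor-like model the barrier comes out about the same in acetonitrile and in toluene: 0.0 kcal/mol apart.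

Charges are IAO charges.

The labelled atoms are C7, the carbon bearing the heteroaryl ring, N9, the nitrogen bonded to C7 and C1, C1, the carbon with one hydrogen, and C6, the methylene carbon; at them C6-C7 breaks, C6-C1 and N9-C7 rise to double bonds, and C1-N9 drops to a single bond.

The labelled atoms bear about as much charge, whatever its sign, at the transition state as at the reactant end of the path.

In every 100 steps computed alike whose labelled atoms bear about as much charge, signs aside, at the transition state, acetonitrile in the conductor-like model lowers the barrier in 51, raises it in 16 and leaves it about the same in 33: this step belongs to the 33 with about the same barrier; in SMD acetonitrile raises this step's barrier.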